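Which bonds have to be made and broken in `C[C:3]1=[C:2](c2ccccc2Cl)[C@H:4]2CC[C@@H:5]1[C:7]2=[O:1]>>C[C:3]1=[CH:5]CC[CH:4]=[C:2]1c1ccccc1Cl.[C-:7]#[O+:1]`? I read the labels one by one. C4-C7 and C5-C7 break, and C7 leaves with O1. Nothing new joins two atoms that were apart. The rest is a change of order. C4-C2 rises to a double bond. C3-C5 rises to a double bond. C2-C3 drops to a single bond. C7-O1 is drawn double on the left and triple on the right. C2 carries the chlorophenyl group and C3 the methyl group, and both groups stay on their atoms. The ring left behind has six atoms: C2, C3, C5, two methylene carbons and C4. That is the bookkeeping done. The step drawn here, read from left to right, is a cheletropic loss of carbon monoxide from a cyclic ketone to a diene.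

Now the energy. I take the saddle point and the minima on both sides as optimised at B3LYP-D3(BJ)/def2-SVP. Every other level here is a single point on those geometries. Unless something else is named, an energy here is an electronic energy at B3LYP-D3(BJ)/def2-SVP in the gas phase, and a barrier is counted from the reactant at its lowest located minimum.

Two other levels remain. Which way does each one shift the barrier, and by how much? How high is the barrier at each? I go by the names: the basis set swapped, then the functional swapped as well.

I start with the basis set: in electronic energy in the gas phase, the change from B3LYP-D3(BJ)/def2-SVP to B3LYP-D3(BJ)/6-31G(d)//B3LYP-D3(BJ)/def2-SVP lowers the barrier, counted from the reactant at its lowest located minimum, by 2.0 kcal/mol. Next I swap the functional too: in electronic energy in the gas phase, the change from B3LYP-D3(BJ)/def2-SVP to M06-2X/6-31G(d)//B3LYP-D3(BJ)/def2-SVP raises the barrier, counted from the reactant at its lowest located minimum, by 1.3 kcal/mol.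

With the shifts settled, I turn to the heights themselves. Keeping the structures of the saddle point and of the minima on both sides as B3LYP-D3(BJ)/def2-SVP gave them, the barrier in electronic energy above the reactant at its lowest located minimum in the gas phase is 36.0 kcal/mol at B3LYP-D3(BJ)/def2-SVP, 34.0 kcal/mol at B3LYP-D3(BJ)/6-31G(d) and 37.3 kcal/mol at M06-2X/6-31G(d).

One question is left: what separates the two sides of the step? I begin at the level of the geometries, where the calculation arrives at a reaction energy in electronic energy between the separate, relaxed molecules of the two sides at B3LYP-D3(BJ)/def2-SVP in the gas phase that comes to 13.6 kcal/mol. On to the next level, which brings a reaction energy in electronic energy between the separate, relaxed molecules of the two sides at B3LYP-D3(BJ)/6-31G(d)//B3LYP-D3(BJ)/def2-SVP in the gas phase that comes to 13.2 kcal/mol. The last of the three is a reaction energy in electronic energy between the separate, relaxed molecules of the two sides at M06-2X/6-31G(d)//B3LYP-D3(BJ)/def2-SVP in the gas phase that comes to 11.8 kcal/mol.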